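A: The forecaster could see the structures, the bonds that change, the level, the medium and what was asked. It could see no number from the calculation.

B: What was drawn?

A: This: `c1(ccc(C[C:5](=[CH2:3])c2ccccc2OC(=O)C)cc1OC)OC.C[N:9](C)[CH2:1]>>c1ccc(OC(C)=O)c([C:5]([CH2:3][CH2:1][N:9](C)C)Cc2ccc(c(c2)OC)OC)c1`. The change drawn is an addition of a carbon radical to the methylene carbon of a vinyl arene.

B: Read the structures for me.

A: C1 carries the unpaired electron and is bonded to N9. C3 is the methylene carbon, double-bonded to C5. C5 also bears a dimethoxybenzyl group and an aryl ring with an ortho ester group. C3-C1 forms and C3-C5 falls to a single bond. The product has its unpaired electron on C5.

B: What did the forecaster make of the radical?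

A: The forecaster reasoned that the nitrogen lone pair would make C1 a nucleophilic radical. It argued that the high-lying singly occupied orbital should interact well with the low-lying acceptor orbital of the alkene. That interaction should favour an early transition state.

B: Would the barrier vanish, then?

A: The forecaster reasoned that it would remain, since addition should cost the radical part of its stabilisation from the lone pair. It reasoned that the ester group and the benzyl substituent would twist the ring, which should reduce benzylic assistance.

B: And what of the height being counted from the two partners in contact?

A: The forecaster assumed that weak contacts would bind the partners, and that this would raise the barrier counted from them. It reasoned that an early and exothermic step should leave C3-C1 long at the transition state.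

B: Where do the numbers come from?

A: Both energies and geometries were taken from a neural network potential named OrbMol v2. Gas-phase electronic energy is meant, counted from the complex of the two partners.

B: What is the barrier?

A: The calculation gives a barrier of 8.6 kcal/mol. The blind forecast of 8.0 kcal/mol for the barrier came out 0.6 kcal/mol too low. Only one starting arrangement and conformer of the partners was followed.

B: And the energy of the whole step?

A: The step has a reaction energy that comes to -17.7 kcal/mol from start to end of the path.

B: Now the geometry. What about the alkene bond?

A: The optimised structures show a C3-C5 length of 1.33 Å at the path's start, a C3-C5 distance of 1.37 Å in the transition structure and a C3-C5 distance of 1.49 Å at the product end of the path.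

B: And the bond between N9 and the radical carbon?

A: Here the structures show N9-C1 of length 1.37 Å at the reactant end of the path, an N9-C1 distance of 1.38 Å in the transition state and an N9-C1 distance of 1.45 Å at the path's product end.

B: What about the new bond in the product?

A: The optimised product has C3-C1 at 1.55 Å in the path's last minimum.

B: And at the saddle point?

A: The computed structure has C3-C1 at 2.27 Å at the saddle. The guess of 2.30 Å for C3-C1 turned out 0.03 Å too long. The potential mimics ωB97M-V with def2-TZVPD.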